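In the step `N[C:5]1=[C:2](O)C[CH:6]=[N:7]N1>>N[C:5]12N[N:7]1[CH:6]1C[C:2]12O`, an amino group sits on C5 and a hydroxyl group on C2, the two ends of a carbon-carbon double bond, while C6 carries one hydrogen and is double bonded to N7. A carbon-carbon bond forms, a carbon-nitrogen bond forms, a carbon-carbon double bond becomes a single bond and a carbon-nitrogen double bond becomes a single bond: this pattern the step shares with the other members of its class, steps that start from one molecule, all from a public data set, all recomputed alike. Membership goes by the changing bonds and by which of them share an atom, not by what else the molecule bears; the largest member has 9 non-hydrogen atoms. The reactant is a single six-membered ring of four carbons and two adjacent nitrogens. A methylene group stands between C2 and C6, and the second ring nitrogen, which carries one hydrogen, stands between C5 and N7. In the step, C2-C6 forms across the methylene group and C5-N7 forms across the second ring nitrogen. C5-C2 drops to a single bond, and C6-N7 drops to a single bond. At the saddle point, C2, C5, C6 and N7 make up a ring of four atoms. The product is a tricycle. Its new four-membered ring of C2, C6, N7 and C5 shares C2-C6 with a three-membered ring closed by the methylene group, and shares C5-N7 with a three-membered ring closed by the second nitrogen. C2 and C5 are now ring-fusion carbons holding the hydroxyl group and the amino group, C6 is a ring-fusion carbon with one hydrogen, and N7 is bonded to three ring atoms. Geometries from B3LYP-D3(BJ)/def2-SVP; on them electronic energies in the gas phase, barriers from the minimum at the reactant end of the path. -1.3 kcal/mol: by so much this step's barrier moves from M06-2X/def2-TZVP, 79.3 kcal/mol, to ωB97M-V/def2-TZVP, 78.0 kcal/mol. Over 91 steps of the class, computed alike, that change has a median of -1.3 kcal/mol; its middle eight tenths run from -2.8 kcal/mol to +0.5 kcal/mol: this step lies inside that span. The class's median move, -1.3 kcal/mol, is smaller than the allowance, so it is the allowance that counts; take the barrier at M06-2X/def2-TZVP of a next step computed alike and add the median of its class; the barrier at ωB97M-V/def2-TZVP should lie within 1.8 kcal/mol of that: it held in eight of ten or more of these steps. This step's own barriers, 79.3 kcal/mol at M06-2X/def2-TZVP and 78.0 kcal/mol at ωB97M-V/def2-TZVP, differ by 1.3 kcal/mol; adding the median gives 78.0 kcal/mol and leaves 0.0 kcal/mol: within the allowance. This step is one of the 91 steps counted.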